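`C[N+:4](=[CH2:9])[N-:6]C(=O)C(F)(F)F.O=[N+]([O-])[CH:2]=[CH2:3]>>C[N:4]1[CH2:9][CH2:3][C@H:2]([N+](=O)[O-])[N:6]1C(=O)C(F)(F)F`

`C[N+:4](=[CH2:9])[N-:6]C(=O)C(F)(F)F.C[CH:2]=[CH2:3]>>C[N:4]1[CH2:9][CH2:3][C@H:2](C)[N:6]1C(=O)C(F)(F)F`

The two reactions drawn here belong to one class: read from left to right, each is a 1,3-dipolar cycloaddition of an azomethine imine to an alkene.

One group is swapped between the two, and it stands on C2 of the alkene: a nitro group in the nitro member, a methyl group in the methyl member. C2 is itself a reacting atom, one that takes on a new bond, so the changed group sits directly on the reacting site. The other alkene carbon, C3, is a plain methylene end in both members.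

The azomethine imine is the same molecule in both. N4 is its middle atom, with a positive formal charge and a methyl group, and it is double-bonded to the methylene carbon C9. N4 is also single-bonded to N6, which has the negative formal charge and a trifluoroacetyl group. The alkene is nitroethene in the nitro member and propene in the methyl member.

Two bonds form in each reaction: C9-C3 and N6-C2. None breaks outright. C9-N4 drops to a single bond, and C3-C2 drops to a single bond. The nitrogen-nitrogen bond stays, and both formal charges are gone from the drawn products.

Each product is a saturated five-membered ring with two adjacent nitrogens, a pyrazolidine. Note the ring path: N4, C9, C3, C2, N6, back to N4. N4 keeps its methyl group and N6 its trifluoroacetyl group. C2 is a stereocentre, drawn as one configuration, and bears the nitro group in one product and the methyl group in the other.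

Either member's barrier starts from the separated molecules; each structure is the one optimised at B3LYP-D3(BJ)/def2-SVP, whatever the level of its energy; gaps of 1.0 kcal/mol or less are left uncalled; the kind of energy and the medium stay the same throughout: electronic energy, in the gas phase. Each member's transition state is the endo one; the exo paths are not compared here.

The nitro member comes to a barrier of 10.0 kcal/mol at M06-2X/def2-TZVP, the methyl member to one of 12.0 kcal/mol; the nitro member's is the lower by 2.0 kcal/mol.

At ωB97M-V/def2-TZVP the barrier is 10.0 kcal/mol for the nitro member and 11.4 kcal/mol for the methyl member; the gap is 1.4 kcal/mol, and the lower barrier is the nitro member's.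

Between M06-2X/def2-TZVP and ωB97M-V/def2-TZVP the two barriers move by 0.0 kcal/mol (the nitro member) and -0.6 kcal/mol (the methyl member); the gap between the two, counted as the methyl member's barrier less the nitro member's, changes from +2.0 kcal/mol to +1.4 kcal/mol, by 0.6 kcal/mol.

With 262 pairs of 305 reactions of this class counted, the sizes of the moves have these medians: 0.7 kcal/mol for a barrier, 0.2 kcal/mol for a gap; for eight of ten gaps the move is 0.4 kcal/mol or less; taken over the 208 pairs whose gap is called at M06-2X/def2-TZVP: the same order at ωB97M-V/def2-TZVP in 200, the other order in none, too close to call in 8; the class's count takes in this pair too.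

Turning to a further pair of the class, what the gap is at M06-2X/def2-TZVP serves as the estimate at ωB97M-V/def2-TZVP, and eight of ten stay within 0.4 kcal/mol of that; against a gap's 0.2 kcal/mol, a barrier's own median move is 0.7 kcal/mol: twice as much or more; these numbers are on the change of level alone, not on how true either level is.

This pair's own move of the gap, 0.6 kcal/mol, lies beyond the 0.4 kcal/mol that covers eight cases of ten; and the order stands: the lower barrier is the nitro member's at M06-2X/def2-TZVP and at ωB97M-V/def2-TZVP.

How often such an estimate holds was counted on some computed cases of the class; for further cases it may hold less often.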